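Student: How high is the barrier for closing `[CH2:3]=[CH:7][N:9]=[C:6]=N` to the bicyclic imine, and how does the number depend on the level that is named with it?

Tutor: Look at the ring of atoms in which the bonds change. At the saddle point the reacting atoms C3, C7, C6 and N9 form a ring of four atoms. Now read the labelled reaction, `N=[C:6]=[N:9][CH:7]=[CH2:3]>>[H]/N=[C:6]1\[N:9]2[CH2:3][CH:7]12`. In the reactant `N=[C:6]=[N:9][CH:7]=[CH2:3]`, N9 sits between C7 and C6, and C7 carries the terminal methylene carbon C3. Two bonds form in this step. C7-C6 forms, which joins the vinyl carbon to the central carbon of the cumulated unit. C3-N9 forms, which ties the methylene end to the nitrogen. C7-C3 drops to a single bond, and N9-C6 drops to a single bond as well. The terminal nitrogen keeps its double bond to C6 and its hydrogen. The product `[H]/N=[C:6]1/[CH:7]2[CH2:3][N:9]12` is thus made of two three-membered rings that share the bond between C7 and N9.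

The saddle point and the minima on both sides were optimised at B3LYP-D3(BJ)/def2-SVP; each other level is a single point on those geometries. What does going to each of these other levels do to the barrier? How high is the barrier at each of them?

A convention comes before any energy: energies are given in electronic energy at B3LYP-D3(BJ)/def2-SVP in the gas phase, unless something else is named, and a barrier is counted from the minimum at the reactant end of the path.

Take the shifts before the barriers themselves, one level after the other. For the single points of the Minnesota type, set against B3LYP-D3(BJ)/def2-SVP, M06-2X/def2-TZVP//B3LYP-D3(BJ)/def2-SVP lowers the barrier, counted from the minimum at the reactant end of the path, by 4.0 kcal/mol, both in electronic energy in the gas phase. For the range-separated level that remains, set against B3LYP-D3(BJ)/def2-SVP, ωB97M-V/def2-TZVP//B3LYP-D3(BJ)/def2-SVP lowers the barrier, counted from the minimum at the reactant end of the path, by 5.3 kcal/mol, both in electronic energy in the gas phase.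

Now the barriers, in the same order of levels: on the geometries optimised at B3LYP-D3(BJ)/def2-SVP, the saddle point's and those of the minima on both sides, the barrier in electronic energy above the minimum at the reactant end of the path in the gas phase comes to 72.9 kcal/mol at B3LYP-D3(BJ)/def2-SVP, 68.9 kcal/mol at M06-2X/def2-TZVP and 67.6 kcal/mol at ωB97M-V/def2-TZVP.

The two ends of the path are the last thing to ask about. How do the two minima lie relative to each other? At the geometry's own level the calculation finds a 44.1 kcal/mol reaction energy in electronic energy between the minima at the two ends of the path at B3LYP-D3(BJ)/def2-SVP in the gas phase. Next to it stands a 35.9 kcal/mol reaction energy in electronic energy between the minima at the two ends of the path at M06-2X/def2-TZVP//B3LYP-D3(BJ)/def2-SVP in the gas phase. The third value is a 37.0 kcal/mol reaction energy in electronic energy between the minima at the two ends of the path at ωB97M-V/def2-TZVP//B3LYP-D3(BJ)/def2-SVP in the gas phase.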